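Two bonds have to be made in `CC(=O)[C:3]#[N+:8][O-:1].C1CC1[C:4]#[CH:2]>>CC(=O)[c:3]1[n:8][o:1][cH:2][c:4]1C1CC1` and none has to be broken outright: C3-C4 forms between the carbon end of the one molecule and the substituted alkyne carbon of the other, and O1-C2 forms between the oxygen end and the terminal alkyne carbon. The molecule that brings C3 and O1 is a nitrile oxide, a chain of the three atoms C3, N8 and O1, in which C3 is triple-bonded to N8, N8 bears a positive formal charge and O1 a negative one. An acetyl group sits on C3: its carbonyl carbon is joined directly to C3 and bears a methyl group. The molecule that brings C4 and C2 is a terminal alkyne: C4 and C2 share a triple bond, C2 bears one hydrogen, and a cyclopropyl group sits on C4. In the reaction, C3-N8 drops from a triple to a double bond, and C4-C2 drops from a triple to a double bond. The formal charges on N8 and O1 are gone from the product, whose new five-membered ring runs C3, N8, O1, C2, C4.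

This reaction's class has a card (the numbers of one class's reactions, counted together), which rests on 47 reactions of our own computing; each is, as drawn, a 1,3-dipolar cycloaddition of a nitrile oxide to an alkyne; without exception they pair a nitrile oxide with a terminal alkyne; the card takes, of each reaction, the path that bonds the substituted carbon of the alkyne to the carbon end of the dipole. Measured from the separated molecules, every barrier here is an electronic energy at ωB97M-V/def2-TZVP//B3LYP-D3(BJ)/def2-SVP in the gas phase. From 10.7 kcal/mol to 16.7 kcal/mol run the middle eight tenths of the card's barriers; the median of all is 14.2 kcal/mol. On its own members, one left out at a time, the card's estimate errs by 1.9 kcal/mol on the mean and stays within two kcal/mol for 66% of them. Without this reaction in the count the card's median, its estimate, is 14.4 kcal/mol. This reaction's barrier from the calculation itself is 13.8 kcal/mol. This barrier lies inside the span in which eight of ten of the card's barriers lie. At 0.6 kcal/mol too high, the estimate's miss is smaller than the card's mean error of 1.9 kcal/mol. At the saddle point, eight of ten of the card's reactions show C3-C4 at 2.20 Å to 2.29 Å; estimate 2.25 Å, calculation 2.26 Å; eight of ten of the card's reactions show O1-C2 at 2.26 Å to 2.39 Å; estimate 2.32 Å, calculation 2.36 Å.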